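Here is the reaction as drawn: `c1coc(/[CH:3]=[CH:6]\[CH2:5][N:7]=[N+:4]=[N-:9])c1>>c1coc([C@@H:3]([N:9]=[N+:4]=[N-:7])[CH:6]=[CH2:5])c1`. What sits on the reacting atoms? C3 carries a furan ring and one hydrogen, and a double bond joins it to C6, which carries one hydrogen. C5 is a methylene group between C6 and the azide, bound to that azide through N7. Along the azide, N7 comes next to carbon, N4 in the centre bears the formal plus charge, and N9 at the open end bears the formal minus charge. As drawn, from left to right, this step is a [3,3]-sigmatropic shift of an allylic azide (Winstein rearrangement). Which bonds change? You can read them off the labels: N7-C5 breaks and N9-C3 forms, linking the open end of the azide to carbon. Along the carbon chain, C3-C6 drops to a single bond and C5-C6 rises to a double bond. What is new in the product? C3 bears the azide through N9, next to the furan ring and its hydrogen, and C5 is the methylene end of a vinyl group on C3, with the formal minus charge on N7. The geometries come from B3LYP-D3(BJ)/def2-SVP; the barriers, electronic energies in the gas phase, count from the reactant at its lowest located minimum. 26.6 kcal/mol at B3LYP-D3(BJ)/def2-SVP, 23.7 kcal/mol at B3LYP-D3(BJ)/def2-TZVP: this step's barrier moves by -2.9 kcal/mol between the two. The moves of 141 steps computed alike in its class have the median -2.2 kcal/mol; eight of ten of those steps lie between -2.7 kcal/mol and -1.6 kcal/mol: this step lies under the lower end of that span. What carries over to a next step computed alike is the barrier at B3LYP-D3(BJ)/def2-SVP plus the class's median, with an allowance of 0.6 kcal/mol, as an estimate of the barrier at B3LYP-D3(BJ)/def2-TZVP: no fewer than eight of ten counted steps lay within the allowance. Taken as it is, this step's barrier at B3LYP-D3(BJ)/def2-SVP misses the one at B3LYP-D3(BJ)/def2-TZVP by 2.9 kcal/mol; the sum with the median, 24.4 kcal/mol, is 0.7 kcal/mol off, outside the allowance. This step is itself among the 141 steps counted.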